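Look at what sits on the reacting atoms in `C[CH:3]=[N+:9]=[N-:7].C[C:8]1=[CH:6]C(=O)OC1=O>>C[C@H:3]1[N:9]=[N:7][C@:8]2(C)C(=O)OC(=O)[C@H:6]12`. On the left, C3 carries a methyl group and one hydrogen and is doubly bonded to N9, the positively charged middle nitrogen of the chain; N7, at the end of that chain, bears the negative charge. And the other molecule? It is a cyclic anhydride with five ring atoms and a carbon-carbon double bond between C6 and C8. C8 carries a methyl group and C6 a hydrogen, and each of them is bonded to one carbonyl carbon of the anhydride. The step drawn here, read from left to right, is a 1,3-dipolar cycloaddition of a diazo compound to an alkene. Which bonds are new on the product side? You find two: C3-C6 and N7-C8. What is gone? The double bonds C3-N9 and C6-C8: each drops to a single bond. The product is one neutral molecule with two fused rings: the anhydride ring and a new ring of five atoms, C3, N9, N7, C8 and C6, with a double bond between the two nitrogens. C8 is bonded to N7, C6, a methyl group and a carbonyl carbon; C3 is bonded to N9, C6, a methyl group and a hydrogen. C3, C6 and C8 are drawn as stereocentres. The comparison is of electronic energies in the gas phase; the geometries come from B3LYP-D3(BJ)/def2-SVP and stay the same at both levels; reaction energies are differences between the separate, relaxed molecules of the two sides. This step's reaction energy is -32.4 kcal/mol at M06-2X/def2-TZVP and -36.9 kcal/mol at ωB97M-V/def2-TZVP: the reaction energy shifts by -4.5 kcal/mol. In this class, with 719 steps counted, the median shift is -4.3 kcal/mol, with eight of ten between -4.9 kcal/mol and -3.6 kcal/mol; this step is among those counted and lies inside that span. For a further step of this class, the class's rule gives its reaction energy at ωB97M-V/def2-TZVP as the one at M06-2X/def2-TZVP less 4.3 kcal/mol; the margin is 0.7 kcal/mol (how far the span above reaches from its median); it is the shift's spread that the margin measures: how near either level comes to the true value is another matter. For this step the rule yields -32.4 kcal/mol less 4.3 kcal/mol, that is -36.7 kcal/mol; at ωB97M-V/def2-TZVP the calculation gives -36.9 kcal/mol; 0.2 kcal/mol apart, inside the margin.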